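Bonds to track, reading `Clc1ccccc1[CH2:3][C:8]Cl>>Clc1ccccc1/[CH:3]=[CH:8]/Cl`: H3-C8 forms and H3-C3 breaks. C3-C8 rises to a double bond. On the left, C3 holds two hydrogens, the benzene ring with its chlorine, and C8; C8 holds C3 and a chlorine and nothing else. On the right, H3 has moved across to C8, and each of the two carbons has one hydrogen.

The step drawn here, read from left to right, is a 1,2-shift of hydrogen in a singlet carbene.

Things to pin down for myself. How high is the barrier of this one saddle point? Which number do I mean when I say "the barrier", given that the same saddle point can be quoted in several kinds of energy? How far does each kind of energy move it, and how far does the method move it with the geometries held fixed? And where does the step land?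

What follows is electronic energy at ωB97M-V/def2-TZVP on geometries from B3LYP-D3(BJ)/def2-SVP in the gas phase wherever nothing else is named, with each barrier counted from the reactant at its lowest located minimum. Baseline: the saddle point carries a barrier of 9.5 kcal/mol in electronic energy above the reactant at its lowest located minimum at ωB97M-V/def2-TZVP//B3LYP-D3(BJ)/def2-SVP in the gas phase.

Now the kinds of energy, one rung at a time, same structures throughout. On the next rung the step has a barrier of 7.5 kcal/mol in electronic energy with zero-point energy above the reactant at its lowest located minimum at ωB97M-V/def2-TZVP//B3LYP-D3(BJ)/def2-SVP in the gas phase. One rung on, the step has a barrier of 7.3 kcal/mol in enthalpy above the reactant at its lowest located minimum at ωB97M-V/def2-TZVP//B3LYP-D3(BJ)/def2-SVP in the gas phase. The free energy of activation is the Gibbs energy of the saddle point minus that of the reactant, the quantity that enters a rate expression. Here the step has a barrier of 8.0 kcal/mol in free energy (harmonic, 1 atm) above the reactant at its lowest located minimum at ωB97M-V/def2-TZVP//B3LYP-D3(BJ)/def2-SVP in the gas phase. Give the low modes their other treatment and the step has a barrier of 7.6 kcal/mol in free energy (low modes after Grimme, 1 atm) above the reactant at its lowest located minimum at ωB97M-V/def2-TZVP//B3LYP-D3(BJ)/def2-SVP in the gas phase. Then the other standard state, for both treatments: the step has a barrier of 8.0 kcal/mol in free energy (harmonic, 1 M) above the reactant at its lowest located minimum at ωB97M-V/def2-TZVP//B3LYP-D3(BJ)/def2-SVP in the gas phase, and also a barrier of 7.6 kcal/mol in free energy (low modes after Grimme, 1 M) above the reactant at its lowest located minimum at ωB97M-V/def2-TZVP//B3LYP-D3(BJ)/def2-SVP in the gas phase.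

The same ladder can also be read as shifts, taken on the geometry's own level. Going from electronic energy to electronic energy with zero-point energy at B3LYP-D3(BJ)/def2-SVP in the gas phase lowers the barrier, counted from the reactant at its lowest located minimum, by 2.0 kcal/mol. Going from electronic energy to enthalpy at B3LYP-D3(BJ)/def2-SVP in the gas phase lowers the barrier, counted from the reactant at its lowest located minimum, by 2.2 kcal/mol. Going from electronic energy to free energy (harmonic, 1 atm) at B3LYP-D3(BJ)/def2-SVP in the gas phase lowers the barrier, counted from the reactant at its lowest located minimum, by 1.5 kcal/mol, and going from electronic energy to free energy (low modes after Grimme, 1 atm) at B3LYP-D3(BJ)/def2-SVP in the gas phase lowers the barrier, counted from the reactant at its lowest located minimum, by 1.9 kcal/mol. With the other standard state, going from electronic energy to free energy (harmonic, 1 M) at B3LYP-D3(BJ)/def2-SVP in the gas phase lowers the barrier, counted from the reactant at its lowest located minimum, by 1.5 kcal/mol, and going from electronic energy to free energy (low modes after Grimme, 1 M) at B3LYP-D3(BJ)/def2-SVP in the gas phase lowers the barrier, counted from the reactant at its lowest located minimum, by 1.9 kcal/mol.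

Next, keep the geometries and swap the method. Keeping the structures of the saddle point and of the minima on both sides as B3LYP-D3(BJ)/def2-SVP gave them, the barrier in electronic energy above the reactant at its lowest located minimum in the gas phase is 10.0 kcal/mol at B3LYP-D3(BJ)/def2-SVP, 8.8 kcal/mol at B3LYP/6-31G(d), 8.0 kcal/mol at PBE0-D3(BJ)/def2-TZVP and 9.5 kcal/mol at ωB97M-V/def2-TZVP. As shifts, going from B3LYP-D3(BJ)/def2-SVP to B3LYP/6-31G(d)//B3LYP-D3(BJ)/def2-SVP, in electronic energy in the gas phase, lowers the barrier, counted from the reactant at its lowest located minimum, by 1.2 kcal/mol, and going from B3LYP-D3(BJ)/def2-SVP to PBE0-D3(BJ)/def2-TZVP//B3LYP-D3(BJ)/def2-SVP, in electronic energy in the gas phase, lowers the barrier, counted from the reactant at its lowest located minimum, by 2.0 kcal/mol.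

That leaves where the step leads, which is `Cl/C=C/c1ccccc1Cl`. The step has a reaction energy in electronic energy between the minima at the two ends of the path at B3LYP-D3(BJ)/def2-SVP in the gas phase that comes to -63.8 kcal/mol. It also has a reaction energy in electronic energy between the minima at the two ends of the path at ωB97M-V/def2-TZVP//B3LYP-D3(BJ)/def2-SVP in the gas phase that comes to -59.1 kcal/mol.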